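Two new bonds have to be made in `O=[C:3]=[C:4](F)F.Fc1cc(F)cc(C[C:1]#[CH:6])c1>>O=[C:3]1[C:4](F)(F)[CH:6]=[C:1]1Cc1cc(F)cc(F)c1`: C4-C6 and C3-C1, and no bond is drawn as breaking. On the left stands the ketene `O=[C:3]=[C:4](F)F`: C3 carries the oxygen and is doubly bonded to C4, and C4 carries two fluorine atoms. Its partner `[CH:6]#[C:1]Cc1cc(F)cc(F)c1` is a terminal alkyne: C6 bears the hydrogen, and C1 bears a methylene group that links it to a benzene ring with fluorine atoms at both meta positions. On the right, C4-C3 drops to a single bond, and C1-C6, drawn as a triple bond in the alkyne, is drawn as a double bond. The product `O=C1C(Cc2cc(F)cc(F)c2)=CC1(F)F` holds a four-membered ring. The step drawn here, read from left to right, is a [2+2] cycloaddition of a ketene with an alkyne to a cyclobutenone.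

Of the drawn bonds, C3-C1 joins the central carbon of the ketene to the alkyne carbon that bears the methylene group, and C4-C6 joins the carbon with the two fluorine atoms to the alkyne carbon that bears hydrogen. Two things stay open in the drawing: the place of the transition state and the timing of the two new bonds.

The energies along the path need a common footing: unless the sentence names something else, read every energy as electronic energy at B3LYP-D3(BJ)/def2-SVP in the gas phase and every barrier as measured from the complex of the two partners. For the bonds, the charges are IAO charges and the bond orders are of Wiberg's kind, in the IAO basis. The two atom pairs to watch are C3 with C1 and C4 with C6. 2% of the way along the stretch of the path in which the bonds change, the electronic energy at B3LYP-D3(BJ)/def2-SVP in the gas phase lies 6.5 kcal/mol above the complex of the two partners; C4-C6 measures 2.90 Å (bond order 0.02), C3-C1 measures 2.37 Å (0.10).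

How high is the barrier on this path? The calculation gives a barrier of 10.1 kcal/mol above the complex of the two partners, in electronic energy at B3LYP-D3(BJ)/def2-SVP in the gas phase. Beside that value stands a barrier of 12.4 kcal/mol above the complex of the two partners, in electronic energy at ωB97M-V/def2-TZVP//B3LYP-D3(BJ)/def2-SVP in the gas phase. Where does the transition state lie? 16% of the stretch of the path in which the bonds change lies before the transition state. How far have the two forming bonds come at that point? Early or late is judged here by the bond orders: on average the two forming bonds have come 23% of their way at the transition state (early under 40%, late over 60%), which makes it early; the place on the way, in per cent of the stretch, is a second measure. Which of the two has come further there? At the transition state, C3-C1 is further along than C4-C6. And do C3-C1 and C4-C6 change together or one after the other? Along the path C3-C1 changes before C4-C6. Each of these bonds has a mark of its own on the stretch: C3-C1 is half changed at 20% of the stretch of the path in which the bonds change, and C4-C6 is half changed at 66% of that stretch. The path runs in two stages through a single transition state, with no minimum between them.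

The distances C4-C6 and C3-C1 are the ones to read once more. 100% of the way along the stretch of the path in which the bonds change, the electronic energy at B3LYP-D3(BJ)/def2-SVP in the gas phase lies 29.8 kcal/mol below the complex of the two partners; C4-C6 measures 1.61 Å (bond order 0.92), C3-C1 measures 1.49 Å (0.96). At 100% of that stretch the path is not yet at its end: the energy there lies 36.6 kcal/mol above the minimum at the product end of the path. The step as drawn carries a -66.4 kcal/mol reaction energy between the minima at the two ends of the path, in electronic energy at B3LYP-D3(BJ)/def2-SVP in the gas phase.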